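`C=[CH:8][O:4][C:7](C)=O`

Let us begin with the groups on the board. C8 carries H8 and a methylene end, and it is bonded to O4. O4 is bonded in turn to C7, which carries a methyl group and a carbonyl oxygen. Here is the step we want to think through: `C=[CH:8][O:4][C:7](C)=O>>C[CH:7]=O.C=[C:8]=[O:4]`.

One molecule stands on the left and two stand on the right. In `C[CH:7]=O`, C7 holds the former H8 beside its methyl group and its carbonyl oxygen. In `C=[C:8]=[O:4]`, C8 is doubly bonded to O4 and to the methylene carbon. The labels tell us what has to happen. C7-H8 forms, C8-H8 breaks, C7-O4 breaks, and C8-O4 rises to a double bond. H8 moves between two carbons that are both bonded to O4, and the reacting atoms form a ring of four atoms in the transition state.

Let us set down what a forecaster expected from these structures. The forecaster reasoned that a hydrogen shift through such a ring should be costly because H8 would have to pass between two heavy atoms in a strongly bent arrangement. The forecaster expected the heavy-atom bond to respond first. It reasoned that C7-O4 would lengthen as the oxygen on C7 took on negative character and O4 began its double bond to C8. The forecaster judged C8-H8 to be a strong bond that would break only once H8 stood close enough to C7. The forecaster assumed that products less stable than the reactant would call for a far-advanced hydrogen transfer at the top, and it concluded that the transition state would be late. The forecaster pictured the whole motion as coupled through the ring, and it expected one continuous stage through a single saddle.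

Now we walk the path from the reactant end, and we fix the convention for the board: the level is B3LYP-D3(BJ)/def2-SVP in the gas phase and the energies are given in electronic energy, unless something else is named; a barrier is counted from the minimum at the reactant end of the path. And for the bonds, the bond orders are of Wiberg's kind, in the IAO basis.

On the climb we keep our eyes on the three bonds C7-H8, C8-H8 and C7-O4. 24% into the stretch of the path in which the bonds change, the electronic energy at B3LYP-D3(BJ)/def2-SVP in the gas phase stands at 38.8 kcal/mol above the minimum at the reactant end of the path; C7-H8 is 1.97 Å long (bond order 0.02), C8-H8 is 1.10 Å long (0.89), C7-O4 is 1.63 Å long (0.71).

Next we go to the top of the climb, and two things ask to be placed there: its position and its height. Where on the stretch does the top lie? The transition state comes at 65% of the stretch of the path in which the bonds change. How high is it? The calculation gives a barrier in electronic energy above the minimum at the reactant end of the path at B3LYP-D3(BJ)/def2-SVP in the gas phase that comes to 73.1 kcal/mol. Next to that figure we write a barrier in electronic energy above the minimum at the reactant end of the path at ωB97M-V/def2-TZVP//B3LYP-D3(BJ)/def2-SVP in the gas phase that comes to 74.6 kcal/mol. The blind forecast of 65.0 kcal/mol for the barrier in electronic energy above the minimum at the reactant end of the path at B3LYP-D3(BJ)/def2-SVP in the gas phase was 8.1 kcal/mol too low.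

What does the position say about the character of the saddle? The blind forecast that the transition state would be late does not hold: judged by how far the bond changes have come, the transition state is central.

Now for the question we most want answered on this board. Do the bonds move together, or one after the other? We can mark each bond on the stretch at the place where it reaches the middle of its change: C7-O4 reaches half of its change at 46% of the stretch of the path in which the bonds change; C8-H8 reaches half of its change at 66% of that stretch; C7-H8 reaches half of its change at 69% of that stretch. The sequence comes next: the blind forecast that C7-O4 would change before C8-H8 along the path holds: along the path C8-H8 lags behind C7-O4. For the carbon that receives H8, along the path C7-O4 changes before C7-H8. Stopping at the saddle itself, at the transition state, C7-O4 is further along than C8-H8, and C7-O4 is further along than C7-H8 at the transition state. The blind forecast that the path would run in one stage holds: along the path the bonds change in one stage.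

Past the saddle we read the same three bonds once more, on the far side of the top. 97% into the stretch of the path in which the bonds change, the electronic energy at B3LYP-D3(BJ)/def2-SVP in the gas phase stands at 48.9 kcal/mol above the minimum at the reactant end of the path; C7-H8 is 1.14 Å long (bond order 0.83), C8-H8 is 1.92 Å long (0.05), C7-O4 is 2.23 Å long (0.06). At 97% of that stretch the path is not yet at its end: the energy there lies 24.5 kcal/mol above the minimum at the product end of the path. The step as a whole carries a reaction energy in electronic energy between the minima at the two ends of the path at B3LYP-D3(BJ)/def2-SVP in the gas phase that comes to 24.4 kcal/mol.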